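The bonds to name are those that break in `CC(=O)OCc1cccc(-[c:2]2[n:1][s:7][c:5](=O)[o:6]2)c1>>CC(=O)OCc1cccc([C:2]#[N+:1][S-:7])c1.O=[C:5]=[O:6]`: C2-O6 and S7-C5. No pair of atoms that stands apart in the reactant becomes bonded.

As drawn, from left to right, this step is a loss of carbon dioxide from a 1,3,4-oxathiazol-2-one to a nitrile sulfide.

What is the reactant? It is one molecule, `CC(=O)OCc1cccc(-[c:2]2[n:1][s:7][c:5](=O)[o:6]2)c1`, built around a ring of five atoms. Going round, the ring runs C2, N1, S7, C5, O6 and closes from O6 back to C2. C5 stands between S7 and O6 and carries a carbonyl oxygen outside the ring.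

What sits at the reacting atoms? C2 stands between N1 and O6 and bears a benzene ring. N1, S7 and O6 carry no substituent. The benzene ring holds, meta to the heterocycle, a methylene joined to the oxygen of an acetate ester. The bonds of the benzene ring and of the ester group stay as drawn on both sides of the reaction.

Where does the molecule come apart? With C2-O6 and S7-C5 broken, the ring is cut in two places. One fragment holds C5, its carbonyl oxygen and O6. The other holds C2, N1 and S7 with the aryl group.

What is new in the products? The first fragment is `O=[C:5]=[O:6]`, in which C5-O6 rises to a double bond and C5 bears two oxygens. The second is the open chain `CC(=O)OCc1cccc([C:2]#[N+:1][S-:7])c1`, in which C2-N1 is drawn as a triple bond, N1 bears a formal positive charge, and S7 is a terminal atom with a formal negative charge.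

Barriers from the reactant at its lowest located minimum, in electronic energy, in the gas phase, on geometries optimised at B3LYP-D3(BJ)/def2-SVP. This step's barrier reads 34.0 kcal/mol at B3LYP-D3(BJ)/def2-SVP and 33.4 kcal/mol at B3LYP-D3(BJ)/def2-TZVP, a move by -0.6 kcal/mol. Over 97 steps of the class, computed alike, that change has a median of -0.6 kcal/mol; its middle eight tenths run from -0.8 kcal/mol to -0.3 kcal/mol: this step lies inside that span. Add the class's median to a barrier at B3LYP-D3(BJ)/def2-SVP: in eight of ten or more of these steps the sum lay within 0.3 kcal/mol of the barrier at B3LYP-D3(BJ)/def2-TZVP; on a next step of the class allow for as much. For this step the sum is 33.4 kcal/mol and the barrier at B3LYP-D3(BJ)/def2-TZVP 33.4 kcal/mol: 0.0 kcal/mol apart, within the allowance. B3LYP-D3(BJ)/def2-TZVP puts this step's barrier too low: on the same geometries ωB97M-V/def2-TZVP gives 41.7 kcal/mol.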